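`N[N:3](O)[CH2:5][CH:7](N)[NH2:8]`

On the drawing, C5 is a methylene carbon that carries N3, and N3 itself bears a hydroxy group and an amino group. Next door, C7 carries two amino groups, and the nitrogen of one of them is N8. The reaction as drawn is `N[N:3](O)[CH2:5][CH:7](N)[NH2:8]>>N[N:3](O)[CH:7](N)[CH2:5][NH2:8]`. Four bonds change: C7-N3 forms, C5-N8 forms, C7-N8 breaks and C5-N3 breaks. The two carbons stay joined, so N3 and N8 simply trade carbons. In the product C7 carries N3 and one amino group, and C5 is again a methylene carbon, now carrying N8. The reacting atoms form a ring of four atoms at the transition state.

The forecaster reasoned that the hydroxy and amino groups on N3 would drain its lone pair and make it the better leaving group. It reasoned that N8 would use its free lone pair to bridge C5 and C7. The forecaster thought that the second amino group on C7 would help carry the positive charge building there. From the structures one would expect C5-N3 to lengthen first, with N3 swinging onto C7 only after that. The forecaster concluded that the path would run in two recognisable stages through one transition state. The forecaster judged reactant and product to be very similar, so the transition state should sit midway. The forecaster argued that the exchange would be costly because two carbon-nitrogen bonds would have to loosen in the same transition state and the four-membered geometry would give poor overlap at the carbons.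

Now to the calculation. In what comes next, the level is B3LYP-D3(BJ)/def2-SVP in the gas phase and the energies are given in electronic energy, unless something else is named; a barrier is counted from the minimum at the reactant end of the path. For the bonds, the bond orders are of Wiberg's kind, in the IAO basis and the charges are IAO charges.

Take C5-N3 and C7-N8: 1% into the stretch of the path in which the bonds change, the electronic energy at B3LYP-D3(BJ)/def2-SVP in the gas phase stands at 23.4 kcal/mol above the minimum at the reactant end of the path; C7-N3 is 2.65 Å long (bond order 0.03), C5-N8 is 2.33 Å long (0.03), C7-N8 is 1.71 Å long (0.87), C5-N3 is 1.51 Å long (0.96).

Where does the transition state lie? The transition state lies at 41% of the stretch of the path in which the bonds change. The blind forecast that the transition state would be central holds: judged by how far the bond changes have come at the transition state, 48% on average (under 40% early, over 60% late), the transition state is central; the per cent of the stretch says where it lies on the way, which is another measure.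

How high is the climb? The calculation gives a 97.0 kcal/mol barrier in electronic energy above the minimum at the reactant end of the path at ωB97M-V/def2-TZVP//B3LYP-D3(BJ)/def2-SVP in the gas phase. Beside it stands a 91.8 kcal/mol barrier in electronic energy above the minimum at the reactant end of the path at B3LYP-D3(BJ)/def2-SVP in the gas phase. The blind forecast of 48.0 kcal/mol for the barrier in electronic energy above the minimum at the reactant end of the path at B3LYP-D3(BJ)/def2-SVP in the gas phase lies 43.8 kcal/mol under the calculated value.

Do the bonds change together or one after the other? The blind forecast that C5-N3 would change before C7-N3 along the path holds: along the path C7-N3 lags behind C5-N3. At N3, C5-N3 reaches half of its change at 34% of the stretch of the path in which the bonds change, and C7-N3 reaches half of its change at 69% of that stretch. For the shape of the path, the blind forecast that the path would run in two stages does not hold: the path has a single stage.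

Turn to the new bonds, C7-N3 and C5-N8: 75% into the stretch of the path in which the bonds change, the electronic energy at B3LYP-D3(BJ)/def2-SVP in the gas phase stands at 48.0 kcal/mol above the minimum at the reactant end of the path; C7-N3 is 2.26 Å long (bond order 0.53), C5-N8 is 1.45 Å long (0.99), C7-N8 is 2.39 Å long (0.06), C5-N3 is 2.46 Å long (0.02). At 75% of that stretch the path is not yet at its end: the energy there lies 52.5 kcal/mol above the minimum at the product end of the path. The calculation gives a reaction energy in electronic energy between the minima at the two ends of the path at B3LYP-D3(BJ)/def2-SVP in the gas phase that comes to -4.5 kcal/mol.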